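What bonds change in `O=[C:5]=[CH:7]Br.O=[C:1]=[CH:8]Br>>O=[C:5]1[C@@H:7](Br)[C:1](=O)[C@H:8]1Br`, and how high is the barrier of this step?

C7 of one molecule bears a bromine atom and a hydrogen atom, and next to it stands C5, which bears an oxygen atom. The other molecule repeats this arrangement: C8 bears the bromine and the hydrogen, and C1 next to it bears the oxygen. In each molecule the central carbon, C5 or C1, has two double bonds, one to oxygen and one to the neighbouring carbon. The two molecules and the product all carry no formal charge. Every atom stays: the product holds both bromines, both hydrogens and both oxygens.

The product is a four-membered ring of carbon atoms, and going round it one meets C5, C7, C1 and C8. Oxygen-bearing and bromine-bearing carbons alternate round this ring. The labels therefore say how the two molecules join: the bromine-bearing carbon of each bonds to the oxygen-bearing carbon of the other. C7 joins C1 and C8 joins C5, so two bonds form in the same step. C7-C5 is drawn double in the reactant and single in the product, and C8-C1 is drawn the same way. Each oxygen-bearing carbon goes from two neighbours to three, and each bromine-bearing carbon goes from three neighbours to four. The drawn product also specifies the configuration at C7 and at C8. The structures give the bonds, and the height of the barrier to making them comes from the calculation.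

Energies are electronic, at B3LYP-D3(BJ)/def2-SVP; the barrier is counted from the complex of the two partners; each number in a solvent rests on single points at the gas-phase geometries and is set against the gas phase; 0.5 kcal/mol or less counts as about the same. The calculation finds a barrier of 16.4 kcal/mol in the gas phase for this step. C5 and C1 keep their oxygen atoms on both sides of the arrow. In the conductor-like model acetonitrile lowers the barrier by 4.5 kcal/mol and toluene lowers it by 2.4 kcal/mol. C7 and C8 keep their bromine and hydrogen atoms on both sides of the arrow. In SMD acetonitrile lowers the barrier by 4.7 kcal/mol and toluene lowers it by 2.1 kcal/mol. Which of the two continuum models is used, the conductor-like one or SMD, moves the barrier by no more than 0.5 kcal/mol for either solvent. By charge is meant the IAO charge. The labelled atoms are the carbons C5 and C7 of one molecule and C1 and C8 of the other, and at them C7-C1 forms, C5-C8 forms, C7-C5 drops to a single bond and C8-C1 drops to a single bond. At the transition state the labelled atoms bear 0.17 e less charge, signs aside, than at the reactant end of the path. Of every 100 steps computed alike whose labelled atoms bear over 0.10 e less charge, signs aside, at the transition state, acetonitrile in the conductor-like model lowers the barrier in 31, leaves it about the same in 36 and raises it in 33: this step is one of the 31 with the lower barrier; in SMD acetonitrile lowers this step's barrier.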